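`COCc1cccc([C:2]#[N+:6][S-:9])c1.Br[C:3]#[CH:8]>>COCc1cccc(-[c:2]2[n:6][s:9][cH:8][c:3]2Br)c1`

`COCc1cccc([C:2]#[N+:6][S-:9])c1.Cl[C:3]#[CH:8]>>COCc1cccc(-[c:2]2[n:6][s:9][cH:8][c:3]2Cl)c1`

Read from left to right, both reactions drawn here are of one class: each is a 1,3-dipolar cycloaddition of a nitrile sulfide to an alkyne.

What stays the same in the bromo member and the chloro member is the nitrile sulfide. Its reacting chain runs from C2 through N6 to S9: C2 is triple-bonded to N6, N6 carries the formal positive charge and S9 the formal negative charge. C2 bears a benzene ring, and a methoxymethyl group stands at the meta position of that ring, further off from the reacting atoms. The partner in each case is a haloalkyne with a C3-C8 triple bond, and C8 is a terminal carbon that carries one hydrogen. Two bonds form in both reactions: C2-C3 and S9-C8. No bond is drawn as breaking. The N6-S9 bond stays in place, and the C2-N6 and C3-C8 bonds, drawn triple in the reactants, are drawn as ring bonds in the products. The one group that is changed is the halogen: bromine in the bromo member, chlorine in the chloro member. It sits directly on C3, an atom of the new C2-C3 bond. Each product is an isothiazole, a five-membered ring that holds one nitrogen and one sulfur. On that ring the aryl group stands on C2, the halogen on C3 and the hydrogen on C8, which is bonded to S9.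

Each structure is optimised at B3LYP-D3(BJ)/def2-SVP, and the harmonic frequencies are computed on it at the same level; both members' barriers are counted from the separated molecules; the barriers are given at B3LYP-D3(BJ)/def2-SVP, in the gas phase, all of them; at 1.0 kcal/mol or less a gap counts as too close to call; a free energy here means 298.15 K and an ideal gas at 1 atm for every molecule; from two separated molecules a barrier in free energy also counts the free motion that is lost when the two move as one at the saddle point, which the electronic energy leaves out.

The bromo member's barrier stands at 7.2 kcal/mol and the chloro member's at 7.7 kcal/mol in electronic energy, a gap of 0.5 kcal/mol: too close to call.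

The barriers in free energy are 17.8 kcal/mol for the bromo member and 19.0 kcal/mol for the chloro member; between the two lies a gap of 1.2 kcal/mol, the bromo member being the lower.

The bromo member's barrier moves by +10.6 kcal/mol from electronic energy to free energy, the chloro member's by +11.3 kcal/mol; the chloro member's barrier less the bromo member's makes a gap of +0.5 kcal/mol before the change and of +1.2 kcal/mol after, a move of 0.7 kcal/mol.

For the 312 pairs counted in this class, which 247 reactions make up, the same change of the kind of energy moves a barrier by 11.5 kcal/mol in the median and a pair's gap by 0.4 kcal/mol, sizes without sign; eight of ten gaps move by 1.0 kcal/mol or less; where the gap is called in electronic energy, in 99 pairs, the order holds in free energy in 73, turns in none and is too close to call in 26; this pair is one of those counted.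

If a further pair of this class is in question, the estimate of the gap in free energy is the gap in electronic energy, to within 1.0 kcal/mol in eight cases of ten; a barrier by itself moves by 11.5 kcal/mol in the median, at least twice as far as a gap (0.4 kcal/mol); these numbers leave aside how near the harmonic treatment comes to the truth.

With 0.7 kcal/mol, the move of this pair's gap lies within the allowance of 1.0 kcal/mol; the order of the two is too close to call in electronic energy and called in free energy, with the bromo member the lower.

How often such an estimate holds was counted on some computed cases of the class; for further cases it may hold less often.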